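`C=CC[N+:6](=[CH2:1])[O-:8].CC(=O)O[CH:4]=[CH2:2]`

An allyl group sits on N6 and an acetoxy group on C4 in the step `C=CC[N+:6](=[CH2:1])[O-:8].CC(=O)O[CH:4]=[CH2:2]>>C=CC[N:6]1[CH2:1][CH2:2][C@H:4](OC(C)=O)[O:8]1`.

As drawn, from left to right, this step is a 1,3-dipolar cycloaddition of a nitrone to an alkene.

What are the two molecules on the left? The nitrone `C=CC[N+:6](=[CH2:1])[O-:8]` has a formal positive charge on N6, which is double-bonded to the methylene carbon C1 and singly bonded to O8, and O8 has a formal negative charge. The alkene `[CH2:2]=[CH:4]OC(C)=O` is vinyl acetate: its double bond joins the methylene end C2 to C4, and C4 carries one hydrogen beside the acetoxy group.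

What stands on the right? The product `C=CC[N:6]1[CH2:1][CH2:2][C@H:4](OC(C)=O)[O:8]1` is a neutral isoxazolidine, built on a ring of five atoms: N6, C1, C2, C4 and O8, with O8 bonded back to N6. Neither N6 nor O8 has a formal charge there.

Which bonds are new? Two bonds form. C1-C2 forms between the two methylene carbons, and O8-C4 forms between the oxygen of the nitrone and the carbon with the acetoxy group.

Which bonds are gone? Two double bonds are gone: C1-N6 drops to a single bond, and C2-C4 drops to a single bond.

What does the product show at C4? C4 is the one stereocentre drawn, and it bears both O8 and the acetoxy group.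

The geometries come from B3LYP-D3(BJ)/def2-SVP and stay the same at both levels; electronic energies in the gas phase are used throughout; by reaction energy is meant the difference between the separate, relaxed molecules of the two sides.

For this step the calculation gives a reaction energy of -37.7 kcal/mol at B3LYP-D3(BJ)/def2-SVP and of -30.3 kcal/mol at B3LYP-D3(BJ)/def2-TZVP: the reaction energy shifts by +7.4 kcal/mol.

In this class, with 482 steps counted, the same change of level shifts the reaction energy by +7.3 kcal/mol in the median, by +6.2 kcal/mol to +8.4 kcal/mol in eight of ten; this step, one of those counted, lies inside that span.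

Given a further step of the class, add 7.3 kcal/mol to the value at B3LYP-D3(BJ)/def2-SVP, and the result estimates that step's reaction energy at B3LYP-D3(BJ)/def2-TZVP, give or take 1.1 kcal/mol, as far as that span reaches from the median; that margin is on the change of level alone.

This step by the rule: -37.7 kcal/mol plus 7.3 kcal/mol comes to -30.4 kcal/mol; at B3LYP-D3(BJ)/def2-TZVP the calculation gives -30.3 kcal/mol; the two values lie 0.1 kcal/mol apart, inside the margin. B3LYP-D3(BJ)/def2-TZVP puts this step's reaction energy too high: on the same geometries ωB97M-V/def2-TZVP gives -41.5 kcal/mol.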